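Two new bonds have to be made in `C1CC1[C:2]([CH:3]=[CH2:7])=[CH2:9].O=C[C:8](F)=[CH2:4]>>O=C[C@@:8]1(F)[CH2:7][CH:3]=[C:2](C2CC2)[CH2:9][CH2:4]1`: C7-C8 and C9-C4. What else has to change? C7-C3 drops to a single bond, C2-C9 drops to a single bond, C8-C4 drops to a single bond, and C3-C2 rises to a double bond. The three-membered ring on C2 stands on both sides of the arrow, and so do the fluorine and the formyl group on C8. The product carries a new six-membered ring made of C7, C8, C4, C9, C2 and C3. As drawn, from left to right, this step is a Diels-Alder reaction.

Nothing in the drawing says how high the climb to those new bonds lies, and nothing says how much that height depends on the level of theory. What has to be known before any energy of this step is quoted? The origin of the geometry, to begin with: the saddle point and the minima on both sides were optimised at B3LYP-D3(BJ)/def2-SVP, and each other level here is a single point on those geometries. At the saddle point the reacting atoms form a six-membered ring, and the shape is endo, with the formyl group s-cis to the reacting C8-C4 double bond.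

Three questions stay open. How high is the barrier at that level? How much does it differ at the other two levels? And what does the reaction energy come to at each of the three?

What follows is electronic energy at B3LYP-D3(BJ)/def2-SVP in the gas phase, with each barrier counted from the separated molecules, wherever nothing else is named.

How much hangs on the level chosen, for this one saddle point? From B3LYP-D3(BJ)/def2-SVP to B3LYP/6-31G(d)//B3LYP-D3(BJ)/def2-SVP the barrier, counted from the separated molecules, rises by 8.8 kcal/mol; both barriers are in electronic energy in the gas phase. And at the other single point? From B3LYP-D3(BJ)/def2-SVP to PBE0-D3(BJ)/def2-TZVP//B3LYP-D3(BJ)/def2-SVP the barrier, counted from the separated molecules, rises by 2.0 kcal/mol; both barriers are in electronic energy in the gas phase.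

Only now can the barriers themselves stand in a row. For the optimised saddle point the calculation has a barrier that comes to 5.4 kcal/mol above the separated molecules, in electronic energy at B3LYP-D3(BJ)/def2-SVP in the gas phase. The next single point yields a barrier that comes to 14.2 kcal/mol above the separated molecules, in electronic energy at B3LYP/6-31G(d)//B3LYP-D3(BJ)/def2-SVP in the gas phase. The remaining one comes out as a barrier that comes to 7.4 kcal/mol above the separated molecules, in electronic energy at PBE0-D3(BJ)/def2-TZVP//B3LYP-D3(BJ)/def2-SVP in the gas phase.

What of the two ends of the path, with the saddle point left aside? The optimised minima give a reaction energy of -48.3 kcal/mol between the separate, relaxed molecules of the two sides, in electronic energy at B3LYP-D3(BJ)/def2-SVP in the gas phase. The next single point yields a reaction energy of -40.5 kcal/mol between the separate, relaxed molecules of the two sides, in electronic energy at B3LYP/6-31G(d)//B3LYP-D3(BJ)/def2-SVP in the gas phase. The remaining one comes out as a reaction energy of -51.8 kcal/mol between the separate, relaxed molecules of the two sides, in electronic energy at PBE0-D3(BJ)/def2-TZVP//B3LYP-D3(BJ)/def2-SVP in the gas phase.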